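A: On seeing the structures, the forecaster thought of a hydrogen walking along a chain of three carbons. The reactant is `[H]/N=C/C(O)=C\O` and the product is `N=C=C(O)CO`.

B: Give me the atoms before the reasoning.

A: With labels the step reads `[H]/N=[CH:3]/[C:4](O)=[CH:9]\O>>N=[C:3]=[C:4](O)[CH2:9]O`. H3 starts on the imine carbon C3. The bond C3-H3 breaks and the bond C9-H3 forms. C4 carries a hydroxyl group and sits between C3 and C9. C9 carries the other hydroxyl group.

B: So H3, C3, C4 and C9 close a ring of four atoms at the saddle point. What did the forecaster make of that ring?

A: The forecaster reasoned that a migration of this kind over three atoms would be disfavoured by orbital symmetry. It reasoned that the hydrogen would have to bridge two carbons held apart by a third. The climb was therefore expected to be very costly.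

B: Did the hydroxyl groups count for anything in that estimate?

A: The forecaster thought that they could feed some electron density toward the bridged hydrogen. It reasoned that this would temper the cost only slightly, and that the symmetry penalty would remain.

B: And the place of the saddle point along the way?

A: The forecaster judged the cumulated product to be less stable than the conjugated reactant. It inferred that the transition state should lie late. The hydrogen was expected to stand closer to C9 than to C3.

B: Which gives the two distances.

A: Yes. Both partial bonds were expected to be long. The forecaster pictured C3-H3 as strongly stretched, and it pictured C9-H3 as the shorter of the two.

B: Now the calculation. Is it a single event?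

A: The path runs in one stage, and along the path C3-H3 and C9-H3 change together. The saddle point carries a single imaginary frequency of 1533i cm-1.

B: Where does the hydrogen sit there?

A: The calculation gives lengths of 1.52 Å for C9-H3 and 1.39 Å for C3-H3 at the transition state. The guess that C9-H3 would be the shorter partial bond does not hold. For reference, the optimised ends of the path show C3-H3 measuring 1.10 Å at the reactant end of the path and C9-H3 measuring 1.11 Å at the product end of the path.

B: Distances are one gauge. What do the bond orders say?

A: A word on terms: by bond order is meant the Wiberg bond order in the IAO basis, by charge the IAO charge, at B3LYP-D3(BJ)/def2-SVP. The calculation finds a C3-H3 bond order of 0.47 at the transition state and a C9-H3 bond order of 0.40.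

B: And as progress?

A: On average the two forming and breaking bonds stand at 46% of their change in bond order. The calculation also gives a synchronicity of 0.93 at the transition state.

B: Does the carbon skeleton take part?

A: The calculation puts a C4-C3 bond order of 1.45 at the transition state beside a C4-C9 bond order of 1.18.

B: Is the moving hydrogen charged?

A: The calculation assigns 0.13 e on H3 at the reactant end of the path and 0.09 e on H3 at the transition state.

B: How high is the climb, then?

A: The convention comes ahead of the number: barriers are counted from the minimum at the reactant end of the path; unless something else is named they are given in electronic energy, in the gas phase, at M06-2X/def2-TZVP//B3LYP-D3(BJ)/def2-SVP. The calculation gives an 85.1 kcal/mol barrier in electronic energy above the minimum at the reactant end of the path at M06-2X/def2-TZVP//B3LYP-D3(BJ)/def2-SVP in the gas phase.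

B: And the other end of the path?

A: The calculation gives a reaction energy of 22.4 kcal/mol in electronic energy between the minima at the two ends of the path at M06-2X/def2-TZVP//B3LYP-D3(BJ)/def2-SVP in the gas phase.

B: Do the other functionals move the height?

A: On this one geometry the barrier in electronic energy above the minimum at the reactant end of the path in the gas phase comes to 81.9 kcal/mol at B3LYP-D3(BJ)/def2-SVP, 84.1 kcal/mol at ωB97M-V/def2-TZVP and 85.1 kcal/mol at M06-2X/def2-TZVP.

B: Then the guesses, one at a time. The height?

A: On the height, the blind forecast of 68.0 kcal/mol for the barrier in electronic energy above the minimum at the reactant end of the path at M06-2X/def2-TZVP//B3LYP-D3(BJ)/def2-SVP in the gas phase came out 17.1 kcal/mol too low.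

B: The place of the saddle point?

A: On that item, the blind forecast that the transition state would be late does not hold: this is a central transition state.

B: The new bond to carbon?

A: For this distance, the blind forecast of 1.40 Å for C9-H3 at the transition state came out 0.12 Å too short, which counts as a hit.

B: And the old one?

A: For the remaining distance, the forecast of 1.48 Å for C3-H3 came out 0.09 Å too long, which counts as a hit.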